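`C/[N:9]=[C:3](/C)[C:5](O)=[CH2:6].O=[CH:7]O`

On seeing the two structures, the forecaster thought of a ring through which H7 would pass from one carbon to another. The step as drawn is `C/[N:9]=[C:3](/C)[C:5](O)=[CH2:6].O=[CH:7]O>>C[N:9]([C:7](=O)O)/[C:3](C)=[C:5](/O)[CH3:6]`.

Who brings what? Partner A is `O=[CH:7]O`, which bears H7 and C7, and partner B is `[CH2:6]=[C:5](O)/[C:3](C)=[N:9]\C`, which bears C3, C5, C6 and N9. In partner A, H7 is bonded to C7. In partner B, C6 is the methylene end, C5 bears a hydroxyl group and N9 is double-bonded to C3. In the drawn product C6-H7 and N9-C7 are new bonds and C7-H7 is lost, while N9-C3 and C6-C5 drop to single bonds and C3-C5 rises to a double bond. The atoms H7, C7, N9, C3, C5 and C6 make up the ring of the transition state, six in all.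

How high should the barrier be? The forecaster pictured H7 leaving C7 with its electron pair, like a hydride delivered to C6. It reasoned that the main cost would be breaking a strong C7-H7 bond and giving up the conjugation of the imine with the enol. It judged that no strong polarization would help a transfer from an acid carbon to an unactivated carbon. The forecaster inferred its figure for the barrier from these costs.

What should the transition state look like? The forecaster expected a step close to balance in energy, with both bonds to H7 partly made and partly broken. It concluded that the transition state should be central and roughly symmetric in the transfer of H7. The forecaster expected C6-H7 to be somewhat longer than C7-H7, since the carbon acceptor would be softer and the C7-H7 bond would be only partly stretched.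

What kind of event does the calculation describe? Along the path the bonds change in one stage, and the saddle point has a single imaginary frequency of 1321i cm-1. In that motion, C7-H7 makes up 50% of the stretching of the three forming and breaking bonds in the imaginary mode, and C6-H7 makes up 49% of the stretching of the three forming and breaking bonds in the imaginary mode. The remaining bond adds little of its own: N9-C7 makes up 2% of the stretching of the three forming and breaking bonds in the imaginary mode.

How high is the climb? What follows is electronic energy at ωB97M-V/def2-TZVP on geometries from B3LYP-D3(BJ)/def2-SVP in the gas phase wherever nothing else is named, with each barrier counted from the separated molecules. A first account splits the cost between the partners: the 24.4 kcal/mol of electronic energy to distort partner A, the 41.9 kcal/mol of electronic energy to distort partner B and the electronic interaction energy of -23.7 kcal/mol between them add up to the barrier of 42.6 kcal/mol in electronic energy above the separated molecules at B3LYP-D3(BJ)/def2-SVP in the gas phase. The climb comes out as a barrier of 51.6 kcal/mol in electronic energy above the separated molecules at ωB97M-V/def2-TZVP//B3LYP-D3(BJ)/def2-SVP in the gas phase. The blind forecast of 36.0 kcal/mol for the barrier in electronic energy above the separated molecules at ωB97M-V/def2-TZVP//B3LYP-D3(BJ)/def2-SVP in the gas phase was 15.6 kcal/mol too low.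

Where does H7 stand on its way across? It starts on C7, with a C7-H7 distance of 1.11 Å at the reactant end of the path. Next comes a C7-H7 distance of 1.35 Å at the transition state. Concerning this bond, the forecast of 1.36 Å for C7-H7 was 0.01 Å too long, which counts as a hit. The bond to C6 has its own end point, a C6-H7 distance of 1.10 Å at the product end of the path. Beside it stands a C6-H7 distance of 1.42 Å at the transition state. The forecast of 1.42 Å for C6-H7 was exactly right, which counts as a hit. The new bond to nitrogen shows an N9-C7 distance of 2.00 Å, next to an N9-C7 distance of 1.37 Å at the product end of the path.

How far have the bonds come at the saddle point? By bond order is meant the Wiberg bond order in the IAO basis, by charge the IAO charge, at B3LYP-D3(BJ)/def2-SVP. The three bonds around the ring carry a bond order of 0.43 for C6-H7 at the transition state, a bond order of 0.48 for C7-H7 and a bond order of 0.37 for N9-C7. In terms of progress, C6-H7 stands at 45% of its change in bond order, and C7-H7 stands at 46% of its change in bond order. For the bond to nitrogen, N9-C7 stands at 32% of its change in bond order. Over the ring, the three forming and breaking bonds have made 41% of their change in bond order on average. The blind forecast that the transition state would be central holds: the transition state is central.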